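Drawn as `CO[c:8]1o[cH:3][cH:5][cH:7]1.FC(F)[CH:4]=[O:1]>>CO[C@:8]12O[C@H:3]([CH:5]=[CH:7]1)[O:1][C@@H:4]2C(F)F`, the first reaction joins a furan ring with a methoxy group on C8 to an aldehyde whose carbon C4 bears a difluoromethyl group. In the second reaction the same furan, `CO[c:8]1[cH:7][cH:5][cH:3]o1`, meets `C1COC([CH:4]=[O:1])O1`, which has a 1,3-dioxolan-2-yl group at that place. Next to C4 there are thus two fluorines on one carbon in the first case and two ring oxygens on one carbon in the second. The new bonds are C8-C4 and C3-O1. C4, the atom that carries the varied group, is an end of C8-C4, and its neighbour O1 is an end of C3-O1. In the furan ring C7-C5 rises to a double bond, while C8-C7 and C5-C3 drop to single bonds. C4-O1 drops to a single bond.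

The forecaster mistakenly reasoned that the methoxy group would make C8 the nucleophilic end of the ring, a role that this π donor in fact gives to the far end, C3. It reasoned that the barrier would then depend mainly on the electrophilicity of C4. The two fluorines were expected to make C4 markedly more electrophilic through their inductive pull. The forecaster thought that the two acetal oxygens would withdraw less strongly. The forecaster concluded that the difluoromethyl member would have the lower barrier, and it guessed a figure for the gap.

Here the level is ωB97M-V/def2-TZVP//B3LYP-D3(BJ)/def2-SVP in the gas phase, energies are told in electronic energy and a barrier is measured from the separated molecules, save where something else is named. On the direction of the effect, the blind forecast that the difluoromethyl member would have the lower barrier holds: the barrier in electronic energy above the separated molecules at ωB97M-V/def2-TZVP//B3LYP-D3(BJ)/def2-SVP in the gas phase for the 1,3-dioxolan-2-yl member, 19.3 kcal/mol, is higher than that for the difluoromethyl member, 17.9 kcal/mol. The blind forecast of 4.0 kcal/mol for the gap by which the difluoromethyl member would lie below the other, both barriers taken in electronic energy above the separated molecules at ωB97M-V/def2-TZVP//B3LYP-D3(BJ)/def2-SVP in the gas phase, came out 2.6 kcal/mol too large. Put as a single difference, the barrier in electronic energy above the separated molecules at ωB97M-V/def2-TZVP//B3LYP-D3(BJ)/def2-SVP in the gas phase of the 1,3-dioxolan-2-yl member lies 1.4 kcal/mol above that of the difluoromethyl member. Beside these stands a second pair of barriers: the barrier in electronic energy above the separated molecules at B3LYP-D3(BJ)/def2-SVP in the gas phase for the difluoromethyl member, 14.9 kcal/mol, and that for the 1,3-dioxolan-2-yl member, 15.7 kcal/mol, are about the same.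

The transition state of each member is endo, with the reacting atoms in a ring of six atoms. The varied group stands on C4, and the bond to look at next is C8-C4. C8-C4 at the transition state of the 1,3-dioxolan-2-yl member, 1.87 Å, is shorter than that bond at the transition state of the difluoromethyl member, 1.93 Å. The other new bond runs from the ring carbon C3 to the carbonyl oxygen O1. C3-O1 at the transition state of the 1,3-dioxolan-2-yl member, 2.09 Å, is longer than that bond at the transition state of the difluoromethyl member, 2.01 Å. For the progress of each bond, bond orders are Wiberg bond orders in the IAO basis, at B3LYP-D3(BJ)/def2-SVP. At the transition state of the difluoromethyl member, C8-C4 is further along than C3-O1, and C8-C4 is further along than C3-O1 at the transition state of the 1,3-dioxolan-2-yl member. The two members are about the same in the share of its change in bond order that C8-C4 has made and the share of its change in bond order that C3-O1 has made, all at the transition state. On the position of the saddle point, the transition state is central in both members. The step ends at `CO[C@]12C=C[C@H](O[C@@H]1C(F)F)O2` and `CO[C@]12C=C[C@H](O[C@@H]1C1OCCO1)O2`, and the reaction energy in electronic energy between the separate, relaxed molecules of the two sides at ωB97M-V/def2-TZVP//B3LYP-D3(BJ)/def2-SVP in the gas phase for the difluoromethyl member, -6.5 kcal/mol, and that for the 1,3-dioxolan-2-yl member, -5.7 kcal/mol, are about the same.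

Does the C3-O1 distance at the transition state go along with the barrier here? In this pair the lower barrier in electronic energy above the separated molecules at ωB97M-V/def2-TZVP//B3LYP-D3(BJ)/def2-SVP in the gas phase goes with the shorter C3-O1 distance at the transition state.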